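The ring in which the bonds change in `CC(=O)O[C:9]([CH:3]=[CH2:4])=[CH2:1].O=C[C:5](F)=[CH2:8]>>CC(=O)O[C:9]1=[CH:3][CH2:4][CH2:8][C@@:5](F)(C=O)[CH2:1]1` has six atoms: C1, C9, C3, C4, C8 and C5. Four of them belong to one reactant, an open-chain diene whose carbon chain runs C1, C9, C3, C4, with methylene ends at C1 and C4. An acetoxy group sits on C9 through its oxygen, and C3 carries one hydrogen. The other reactant, the dienophile, is a three-carbon aldehyde with a double bond between C5 and the methylene carbon C8; C5 bears a fluorine atom and the formyl group. The methylene end C8 bonds to C4 and the substituted carbon C5 bonds to C1, and the new bonds C4-C8 and C1-C5 form. In the same step C9-C1, C4-C3 and C8-C5 each drop to a single bond, and C3-C9 rises to a double bond. The product has a new six-carbon ring in which C1 separates C5 from C9, and C5 is a stereocentre bearing fluorine and formyl. The transition state is exo, with formyl as the reference group, and s-cis at the carbonyl group on C5.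

This reaction's class has a card (a summary in numbers, counted over reactions of one class), which rests on 50 reactions of our own computing; each is, as drawn, a Diels-Alder reaction; these reactions all pair itaconic anhydride or a monosubstituted alkene with a 1-substituted or 2-substituted open-chain diene, or a 1,1-disubstituted alkene with a 2-substituted one; of each the card counts the path that puts the dienophile's carbonyl group on its double bond exo (away from the diene's inner carbons) and places the carbon that bears it 1,3 to the diene's substituted carbon on the new ring. Measured from the separated molecules, every barrier here is an electronic energy at ωB97M-V/def2-TZVP//B3LYP-D3(BJ)/def2-SVP in the gas phase. Half of the card's barriers lie under 16.7 kcal/mol, half over it; the middle eight tenths reach from 15.3 kcal/mol to 22.0 kcal/mol. For a member left out, the estimate by the others' median lies 2.0 kcal/mol from its calculated barrier on the mean; it comes within two kcal/mol for 72% of the members. This reaction's own estimate, made without it, is 16.7 kcal/mol. Computed, this reaction's barrier comes to 17.4 kcal/mol. This reaction's barrier falls inside the span of eight of ten of the card's barriers. The estimate missed by 0.7 kcal/mol, too low; that is smaller than the card's mean error of 2.0 kcal/mol. Of the two forming bonds the card counts, in each reaction, the shorter and the longer; at the saddle point, in eight of ten of the card's reactions the shorter forming bond (C4-C8 here) measures between 2.05 Å and 2.13 Å; the card's estimate is 2.10 Å, the calculated length 2.07 Å; in eight of ten of the card's reactions the longer forming bond (C1-C5 here) measures between 2.39 Å and 2.50 Å; the card's estimate is 2.45 Å, the calculated length 2.53 Å.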